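`COc1cccc([C@H:7]([CH2:9][CH:8]=[CH2:4])[CH:6]=[CH2:2])c1>>COc1cccc(/[CH:7]=[CH:6]/[CH2:2][CH2:4][CH:8]=[CH2:9])c1`

`c1ccc(O[C@H:7]([CH2:9][CH:8]=[CH2:4])[CH:6]=[CH2:2])cc1>>c1ccc(O/[CH:7]=[CH:6]/[CH2:2][CH2:4][CH:8]=[CH2:9])cc1`

As drawn, from left to right, either reaction is a Cope rearrangement.

The single change between the two structures is the group on C7. In the 3-methoxyphenyl member, a benzene ring is bonded straight to C7 through a ring carbon, and its methoxy group stands meta to that carbon. In the phenoxy member, an oxygen atom is bonded to C7, and that oxygen carries a benzene ring with no further group on it. The rest of the two reactants is the same. C7 holds one hydrogen, a vinyl arm made of C6 and C2, and an allyl arm made of C9, C8 and C4. Read along C2, C6, C7, C9, C8 and C4, each reactant is a chain of six carbons with a double bond at either end. In both reactions, C4-C2 forms and C9-C7 breaks. In the same step, C6-C2 drops to a single bond, C4-C8 drops to a single bond, C7-C6 rises to a double bond and C8-C9 rises to a double bond. The changed group sits directly on C7, an atom that loses a bond. Each product is an open chain: the group on C7, a trans double bond between C7 and C6, the methylene carbons C2 and C4, then a vinyl end made of C8 and C9.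

Which barrier is the lower is said only for gaps over 1.0 kcal/mol; the kind of energy and the level stay the same throughout: electronic energy, at B3LYP-D3(BJ)/def2-SVP; one set of geometries, from the gas phase, serves both media; a barrier means, for both members, the height above the reactant at its lowest located minimum.

In the gas phase one finds a barrier of 28.1 kcal/mol for the 3-methoxyphenyl member and of 31.8 kcal/mol for the phenoxy member; the 3-methoxyphenyl member's is the lower by 3.7 kcal/mol.

In a conductor-like polarizable continuum model of toluene the calculation gives 28.1 kcal/mol for the 3-methoxyphenyl member and 31.9 kcal/mol for the phenoxy member; the 3-methoxyphenyl member's is the lower by 3.8 kcal/mol.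

Between the gas phase and the conductor-like model of toluene the two barriers move by 0.0 kcal/mol (the 3-methoxyphenyl member) and +0.1 kcal/mol (the phenoxy member): the gap (the phenoxy member's barrier less the 3-methoxyphenyl member's) goes from +3.7 kcal/mol to +3.8 kcal/mol and so moves by 0.1 kcal/mol.

With 279 pairs of 226 reactions of this class counted, a gap moves by 0.1 kcal/mol in the median where a barrier moves by 0.1 kcal/mol (sizes alone), and by 0.3 kcal/mol or less in eight pairs of ten; 170 of the pairs have a gap that is called in the gas phase: in the conductor-like model of toluene the order is kept in 165 of these, turned round in none and too close to call in 5; this pair is one of those counted.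

As for a further pair of this class, the gap in the gas phase stands for the gap in the conductor-like model of toluene, give or take 0.3 kcal/mol in eight cases of ten; a barrier by itself moves by 0.1 kcal/mol in the median, no further than a gap (0.1 kcal/mol); these numbers are on the change of medium alone, not on how true the continuum model is.

Worked on this pair: a move of 0.1 kcal/mol, within the allowance of 0.3 kcal/mol; the order of the two holds, with the 3-methoxyphenyl member the lower in the gas phase as in the conductor-like model of toluene.

How often such an estimate holds was counted on some computed cases of the class; for further cases it may hold less often.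

Outside that comparison, on the same geometries, the more reliable ωB97M-V/def2-TZVP gives gas-phase barriers of 35.6 kcal/mol for the 3-methoxyphenyl member and 39.0 kcal/mol for the phenoxy member.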